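Student: How high is the barrier for this step, and what does its transition state look like?

Tutor: Which two bonds change here, and how long are they at the saddle point? Look at the reaction as drawn: `n1ccn(c1)CCCn1c(=O)n(nc1C)C[N:8](CCC[CH2:1][Br:3])[C@@H]1[C@@H]2N(C1=O)[C@@H](C(O)=O)C(C)(C)S2>>[CH2:1]1[N+:8]([C@H]2C(N3[C@@H]2SC([C@@H]3C(O)=O)(C)C)=O)(Cn2c(=O)n(c(n2)C)CCCn2ccnc2)CCC1.[Br-:3]`. What happens here is a ring closure in which an amine displaces bromide from its own chain.

In the reactant, N8 is a neutral amine nitrogen with three carbon groups: a methylene linked to a ring nitrogen, a ring carbon next to a carbonyl group, and a four-carbon chain. C1 is the terminal carbon of that chain and bears Br3. Between the drawn structures, N8-C1 forms and C1-Br3 breaks. In the product, N8 carries four carbon groups and a formal positive charge, and Br3 stands apart as bromide. The product holds a new five-membered ring.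

So what is there to ask? How long are those two bonds at the saddle point, how much bonding does each show there, and how high does the barrier lie?

Take the lengths. The calculation places N8-C1 at 1.97 Å and C1-Br3 at 2.59 Å at the saddle. For comparison, the drawn species give a C1-Br3 length of 1.95 Å in the path's first minimum and an N8-C1 distance of 1.51 Å at the product end.

Now the bonding. Here, GFN2-xTB provided the Wiberg bond orders. The saddle point carries an N8-C1 bond order of 0.36 at the saddle beside a C1-Br3 bond order of 0.51.

Next come the energies. The neural network potential OrbMol v2 supplied both geometries and energies. For what comes now, barriers start from the starting minimum, in gas-phase electronic energy, unless said otherwise. The step has a barrier that comes to 30.7 kcal/mol. The path began from one initial conformer.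

And where do the products lie? The computation finds a reaction energy of 6.9 kcal/mol between the two end minima, where the products lie together as an ion pair. The potential approximates ωB97M-V/def2-TZVPD. The reaction energy is uphill only because nothing solvates the ions in the gas phase: in a polar solvent such a ring closure runs downhill, to the ammonium salt.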